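`C[C:6]1(C)[S:9][CH:2]=[CH:5][CH:8]=[C:4]1c1cc(F)cc(F)c1`

Two methyl groups sit on C6, the saturated ring carbon bonded to S9, and a difluorophenyl group sits on the neighbouring C4, as drawn here: `C[C:6]1(C)[S:9][CH:2]=[CH:5][CH:8]=[C:4]1c1cc(F)cc(F)c1>>C[C:6](C)=[C:4](c1cc(F)cc(F)c1)/[CH:8]=[CH:5]\[CH:2]=[S:9]`. The other ring neighbour of S9 is C2, which carries one hydrogen and no other group.

As drawn, from left to right, this step is a six-electron ring opening of a 2H-thiopyran, in which the bond from sulfur to the saturated ring carbon breaks, to an open-chain thiocarbonyl compound with a cis middle double bond.

Reading the two sides against each other, S9-C6 breaks. S9-C2 rises to a double bond, C6-C4 rises to a double bond and C8-C5 rises to a double bond. C4-C8 drops to a single bond and C5-C2 drops to a single bond. The sulfur ends up as a thiocarbonyl group at the end of the open chain.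

The forecaster thought the two methyl groups on C6 would lower the barrier and favour opening. It expected the difluorophenyl group on C4 to add stabilization to the open form through conjugation with the new double bond. The forecaster reasoned that the π part of a carbon-sulfur double bond would be weak beside the single bond given up, so opening should cost energy. The forecaster concluded that the step should run uphill and that this should shift the saddle point toward the product.

How high is the climb, then? Unless something else is named, an energy here is an electronic energy at ωB97M-V/def2-TZVP on geometries from B3LYP-D3(BJ)/def2-SVP in the gas phase, and a barrier is counted from the reactant at its lowest located minimum. For the bare electronic energy the calculation gives a 30.7 kcal/mol barrier in electronic energy above the reactant at its lowest located minimum at ωB97M-V/def2-TZVP//B3LYP-D3(BJ)/def2-SVP in the gas phase. The blind forecast of 27.0 kcal/mol for the barrier in electronic energy above the reactant at its lowest located minimum at ωB97M-V/def2-TZVP//B3LYP-D3(BJ)/def2-SVP in the gas phase came out 3.7 kcal/mol too low.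

Other kinds of energy can be quoted for the same saddle point. Zero-point energy is the vibrational energy that a molecule keeps even at absolute zero, and it comes on top of the bare electronic energy. With that term included, the step has a 29.4 kcal/mol barrier in electronic energy with zero-point energy above the reactant at its lowest located minimum at ωB97M-V/def2-TZVP//B3LYP-D3(BJ)/def2-SVP in the gas phase. Going from electronic energy to electronic energy with zero-point energy at B3LYP-D3(BJ)/def2-SVP in the gas phase lowers the barrier, counted from the reactant at its lowest located minimum, by 1.3 kcal/mol. Enthalpy comes next, with a 29.4 kcal/mol barrier in enthalpy above the reactant at its lowest located minimum at ωB97M-V/def2-TZVP//B3LYP-D3(BJ)/def2-SVP in the gas phase. Free energy then gives a 29.3 kcal/mol barrier in free energy (harmonic, 1 atm) above the reactant at its lowest located minimum at ωB97M-V/def2-TZVP//B3LYP-D3(BJ)/def2-SVP in the gas phase. Going from electronic energy to free energy (harmonic, 1 atm) at B3LYP-D3(BJ)/def2-SVP in the gas phase lowers the barrier, counted from the reactant at its lowest located minimum, by 1.4 kcal/mol. The low-mode treatment gives a 29.3 kcal/mol barrier in free energy (low modes after Grimme, 1 atm) above the reactant at its lowest located minimum at ωB97M-V/def2-TZVP//B3LYP-D3(BJ)/def2-SVP in the gas phase. Changing the standard state gives a 29.3 kcal/mol barrier in free energy (harmonic, 1 M) above the reactant at its lowest located minimum at ωB97M-V/def2-TZVP//B3LYP-D3(BJ)/def2-SVP in the gas phase. With both changes, the step has a 29.3 kcal/mol barrier in free energy (low modes after Grimme, 1 M) above the reactant at its lowest located minimum at ωB97M-V/def2-TZVP//B3LYP-D3(BJ)/def2-SVP in the gas phase.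

Now keep the structures and swap the method. With the saddle point and the minima on both sides kept as optimised at B3LYP-D3(BJ)/def2-SVP, the barrier in electronic energy above the reactant at its lowest located minimum in the gas phase comes to 22.7 kcal/mol at B3LYP-D3(BJ)/def2-SVP, 22.0 kcal/mol at B3LYP-D3(BJ)/6-31G(d), 23.0 kcal/mol at B3LYP-D3(BJ)/def2-TZVP, 28.6 kcal/mol at M06-2X/6-31G(d) and 30.7 kcal/mol at ωB97M-V/def2-TZVP. Two of these sit close to the starting method. Taking the basis set first, in electronic energy in the gas phase, the change from B3LYP-D3(BJ)/def2-SVP to B3LYP-D3(BJ)/6-31G(d)//B3LYP-D3(BJ)/def2-SVP moves the barrier, counted from the reactant at its lowest located minimum, by 0.7 kcal/mol, which counts as about the same. With the other basis set, in electronic energy in the gas phase, the change from B3LYP-D3(BJ)/def2-SVP to B3LYP-D3(BJ)/def2-TZVP//B3LYP-D3(BJ)/def2-SVP moves the barrier, counted from the reactant at its lowest located minimum, by 0.3 kcal/mol, which counts as about the same. The change of functional reads differently: in electronic energy in the gas phase, the change from B3LYP-D3(BJ)/def2-SVP to M06-2X/6-31G(d)//B3LYP-D3(BJ)/def2-SVP raises the barrier, counted from the reactant at its lowest located minimum, by 5.9 kcal/mol.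

Where does the step lead? The path ends with a 23.9 kcal/mol reaction energy in electronic energy between the minima at the two ends of the path at ωB97M-V/def2-TZVP//B3LYP-D3(BJ)/def2-SVP in the gas phase. The opening also shows an 18.8 kcal/mol reaction energy in electronic energy between the minima at the two ends of the path at B3LYP-D3(BJ)/def2-SVP in the gas phase. The calculation adds a 19.4 kcal/mol reaction energy in electronic energy between the separate, relaxed molecules of the two sides at ωB97M-V/def2-TZVP//B3LYP-D3(BJ)/def2-SVP in the gas phase. The blind forecast of 11.0 kcal/mol for the reaction energy in electronic energy between the separate, relaxed molecules of the two sides at ωB97M-V/def2-TZVP//B3LYP-D3(BJ)/def2-SVP in the gas phase came out 8.4 kcal/mol too low.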